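Every bond survives the step, and the drawing at the end is the drawing at the start. You asked which of two ring pairs turns at the cheaper price, and the answer starts from what moves: one single bond in each molecule, with the rings on its two ends swinging past each other. Here are the two: `CN(C)[CH2:10][c:8]1[n:1]([cH:9]cn1)-[c:4]1[c:6](cc(Cl)c[cH:5]1)[C:2](c1ccccc1Cl)=O`, case A, and `c1cc2c(c([n:11]([CH2:16]C=C)[c:13]([cH:14]2)-[c:15]2[cH:12]cc(OC)c[c:19]2[CH:18]=O)=O)cc1`, case B. The source of both geometries and energies is OrbMol v2, which is a neural network potential. In case A the axis is N1-C4, which joins a nitrogen of an imidazole ring to a benzene ring that also holds a chlorine. In case B the axis is C13-C15, which joins a carbon of an isoquinolinone ring system to a benzene ring that also holds a methoxy group. The step, each time, is a biaryl-type turn through the plane. Both benzene rings hold a carbonyl group, a chlorobenzoyl ketone in case A and an aldehyde in case B. The partner ring is five-membered in case A and six-membered in case B, where a second benzene ring is fused to it and a ring carbonyl sits beside the nitrogen. The axis atom on that partner ring is nitrogen in case A and carbon in case B. These molecules differ in more than the groups next to the axis. Whenever you meet such an axis, read the four neighbours first, then pair them up across the turn, and then look for the atoms that meet at each pairing.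

Begin with the first drawing, where a dimethylamino group hangs from the side chain on the imidazole ring. Of the four atoms beside the axis of case A, C9 bears a hydrogen, C8 bears a methylene carbon, C5 bears a hydrogen and C6 bears an acyl carbon. Going through the plane brings C8 of case A past C5 and C9 past C6. In the starting form the twist of one ring against the other of case A is about 65°, at the top of the barrier 3°, in the final form about 65°. Where C8 of case A passes C5, H10···H5 closes to 1.98 Å at the top of the barrier. Where C9 of case A passes C6, the nearest approach is H9···C2 at 2.21 Å. N1-C4 of case A goes from 1.42 Å in the starting form to 1.43 Å at the top of the barrier and to 1.42 Å in the final form.

The second drawing comes next, with a vinyl group ending the side chain on the ring nitrogen. Of the four atoms beside the axis of case B, C19 bears an acyl carbon, C12 bears a hydrogen, N11 bears a methylene carbon and C14 bears a hydrogen. Going through the plane brings N11 of case B past C12 and C14 past C19. The angle between the two ring planes of case B goes from about 80° in the starting form to 3° at the top of the barrier and to about 85° in the final form. Where N11 of case B passes C12, the nearest approach is H16···H12 at 2.07 Å. The pairs differ, yet the motion has one pattern: a ring edge sweeps past a neighbour on each side of the axis. A turn about C19-C18 of case B comes with the motion. The potential was fitted to ωB97M-V/def2-TZVPD.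

With the geometry in hand, turn to the energies, read on one scale for both molecules. Gas-phase electronic energy is meant, measured from the first minimum. The computation shows a barrier of 11.0 kcal/mol for case A and a climb of 20.9 kcal/mol to the saddle point for case B. Each barrier comes from one starting conformer only. The end minus the start of case A is 0.6 kcal/mol, too little to call one the lower. End minus start of case B comes to 0.0 kcal/mol, and the two count as level. Each molecule has one computed transition state here, and others may exist. That leaves the comparison you asked for. Case A passes over a barrier 9.9 kcal/mol lower than that of case B.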